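Reading the groups at the reacting atoms off the drawing: `[CH3:1][OH:6].C/[N:8]=[CH:5]/c1ccncc1>>[CH2:1]=[O:6].C[NH:8][CH2:5]c1ccncc1`. As drawn, from left to right, this step is an uncatalysed transfer of two hydrogens from an alcohol to an imine.

The alcohol is methanol, `[CH3:1][OH:6]`. C1 carries three hydrogens and O6, with one of those hydrogens named H1, and O6 carries H6. There is nothing on C1 beyond hydrogen and that oxygen. The imine is `C/[N:8]=[CH:5]/c1ccncc1`. C5 is doubly bonded to N8 and carries one hydrogen of its own plus a pyridine ring, while N8 carries a methyl group and no hydrogen.

The pyridine ring has six members, one of them a ring nitrogen, and that nitrogen stands opposite the ring carbon bearing the imine carbon. None of the bonds of the ring is among those that change, and the same goes for the methyl group.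

Two hydrogens change partners. H1 passes from carbon to carbon: H1-C1 breaks and H1-C5 forms. H6 passes from oxygen to nitrogen: O6-H6 breaks and H6-N8 forms. In the same step C1-O6 rises to a double bond and C5-N8 drops to a single bond. The two heavy-atom frameworks exchange hydrogens and stay separate molecules, with no new bond between C1 or O6 and C5 or N8.

New on the right are formaldehyde, `[CH2:1]=[O:6]`, with a carbon-oxygen double bond, and the secondary amine `C[NH:8][CH2:5]c1ccncc1`, where C5 now bears two hydrogens and N8 bears the former H6 beside its methyl group.

Counted from the separated molecules: electronic energies, gas phase, geometries from B3LYP-D3(BJ)/def2-SVP throughout. This step's barrier is 27.3 kcal/mol at B3LYP/def2-SVP and 21.0 kcal/mol at B3LYP-D3(BJ)/def2-SVP: it moves by -6.3 kcal/mol. Its class, 92 steps computed alike, has a median of -6.3 kcal/mol for that change, with eight of ten from -7.8 kcal/mol to -5.1 kcal/mol: this step lies inside that span. In eight of ten or more of these steps the class's median, added to the barrier at B3LYP/def2-SVP, gave the barrier at B3LYP-D3(BJ)/def2-SVP to within 1.5 kcal/mol: on a next step of the class computed alike allow for that much. For this step the sum is 21.0 kcal/mol and the barrier at B3LYP-D3(BJ)/def2-SVP 21.0 kcal/mol: 0.0 kcal/mol apart, within the allowance; taken as it is, the barrier at B3LYP/def2-SVP misses that at B3LYP-D3(BJ)/def2-SVP by 6.3 kcal/mol; this step is itself among the 92 steps counted. On the same geometries the more reliable ωB97M-V/def2-TZVP gives this step a barrier of 31.5 kcal/mol.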